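`F[C:6]([CH:2]=[CH2:3])=[CH2:7].CO/[CH:9]=[CH:5]/C#N`

The dienophile common to all six members, `CO/[CH:9]=[CH:5]/C#N`, carries a methoxy group on C9 and a cyano group on C5, each directly on a reacting carbon. The diene partner is where the members part: its inner carbon C6 bears the varied group, and C6 is bonded to the terminal carbon C7, one of the two diene carbons that take up a new bond. The other inner carbon, C2, carries only hydrogen and is bonded to the terminal carbon C3. The fluoro member, with its diene `F[C:6]([CH:2]=[CH2:3])=[CH2:7]`, can stand as the model, and its whole reaction is drawn as `F[C:6]([CH:2]=[CH2:3])=[CH2:7].CO/[CH:9]=[CH:5]/C#N>>CO[C@H:9]1[CH2:3][CH:2]=[C:6](F)[CH2:7][C@@H:5]1C#N`.

Two bonds form in every member, C3-C9 and C7-C5, so a six-membered carbon ring closes. C9-C5, C3-C2 and C6-C7 each drop to a single bond, and C2-C6 rises to a double bond. The product, `CO[C@H:9]1[CH2:3][CH:2]=[C:6](F)[CH2:7][C@@H:5]1C#N`, keeps the varied group on C6, with C7 between C6 and the cyano-bearing C5, and with the methoxy-bearing C9 across the ring from C6. As drawn, the six groups fall into two sets by the atom that joins them to C6. In the fluoro, chloro and bromo members a halogen atom is bonded to C6. In the methyl, trifluoromethyl and cyano members a carbon atom is bonded there, carrying three hydrogens, three fluorines or a triple bond to nitrogen.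

From these structures the forecaster reasoned that the orientation pairing C7 with C5 would belong to a diene acting as the electron-poor partner and a dienophile acting as the electron-rich one. The forecaster argued that an acceptor on C6 would concentrate the low-lying orbital on C7 and that the methoxy group would raise the electron density at C5. The forecaster concluded that groups withdrawing electrons from the diene should bring the barrier down and that donors should push it up. It reasoned that the cyano group would withdraw most strongly and give the lowest barrier. The trifluoromethyl group should come second, with a pull that would be mainly inductive. Among the halogens the forecaster thought that bromine would help most and that chlorine would help slightly less. Fluorine should sit highest of the three, since its donation into the diene would partly undo its inductive pull. The forecaster judged that the methyl group would be a pure donor and would come last.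

The barriers come next. The level is ωB97M-V/def2-TZVP//B3LYP-D3(BJ)/def2-SVP in the gas phase, the energies are given in electronic energy and a barrier is counted from the separated molecules, unless something else is named. The blind forecast that the barriers would rise in the order the cyano member, the trifluoromethyl member, the bromo member, the chloro member, the fluoro member and the methyl member holds as far as the calculation tells them apart: in rising order of the barrier in electronic energy above the separated molecules at ωB97M-V/def2-TZVP//B3LYP-D3(BJ)/def2-SVP in the gas phase: the trifluoromethyl member, 23.8 kcal/mol, and the cyano member, 24.7 kcal/mol, about the same; the bromo member, 26.0 kcal/mol, and the chloro member, 26.2 kcal/mol, about the same; the fluoro member, 27.5 kcal/mol, and the methyl member, 27.8 kcal/mol, about the same. These six values leave a range of 4.0 kcal/mol between the lowest and the highest value of the barrier in electronic energy above the separated molecules at ωB97M-V/def2-TZVP//B3LYP-D3(BJ)/def2-SVP in the gas phase in the series. Beside it stands a range of 4.0 kcal/mol between the lowest and the highest value of the barrier in electronic energy above the separated molecules at B3LYP-D3(BJ)/def2-SVP in the gas phase in the series.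

How long are C3-C9 and C7-C5 at the saddle point? In the optimised structures, C3-C9 at the transition state of the fluoro member, 2.24 Å, and C7-C5, 2.22 Å, are about the same. Next, C3-C9 at the transition state of the chloro member, 2.28 Å, is longer than C7-C5, 2.19 Å, and C3-C9 at the transition state of the methyl member, 2.15 Å, is shorter than C7-C5, 2.28 Å. C7-C5 at the transition state of the bromo member, 2.19 Å, is shorter than C3-C9, 2.28 Å. C3-C9 at the transition state of the trifluoromethyl member, 2.31 Å, is longer than C7-C5, 2.17 Å, and C7-C5 at the transition state of the cyano member, 2.11 Å, is shorter than C3-C9, 2.39 Å.

Does the C3-C9 distance go along with the barrier here?
Among the six members, in every pair that differs in both, the lower barrier in electronic energy above the separated molecules at ωB97M-V/def2-TZVP//B3LYP-D3(BJ)/def2-SVP in the gas phase goes with the longer C3-C9 distance at the transition state; in two further pairs the barrier differs though that distance does not.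
And the C7-C5 distance?
Among the six members, in every pair that differs in both, the lower barrier in electronic energy above the separated molecules at ωB97M-V/def2-TZVP//B3LYP-D3(BJ)/def2-SVP in the gas phase goes with the shorter C7-C5 distance at the transition state; in four further pairs the barrier differs though that distance does not.

Bond orders offer a second measure of the same two bonds. The bond orders are of Wiberg's kind, in the IAO basis, at B3LYP-D3(BJ)/def2-SVP. The transition state is early in all six members. At the transition state of the fluoro member, C7-C5 and C3-C9 are about equally far along, and C3-C9 has covered 37% of the way to its product bond order at the transition state of the fluoro member. For comparison, C3-C9 has covered 42% of the way to its product bond order at the transition state of the methyl member, and C7-C5 has covered 36% of the way to its product bond order. A further contrast comes from the trifluoromethyl group: C3-C9 has covered 34% of the way to its product bond order at the transition state of the trifluoromethyl member, and C7-C5 has covered 40% of the way to its product bond order. With a cyano group on C6, C3-C9 has covered 30% of the way to its product bond order at the transition state of the cyano member, and C7-C5 has covered 43% of the way to its product bond order.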